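Question: for the rearrangement `C[O:5][C@@:7](C)(O)[NH:9][OH:8]>>C[O:5][NH:9][C:7](C)(O)[OH:8]`, what would one forecast from the structures alone for the barrier, for the two breaking bonds and for the position of the transition state, and what does the calculation give?

The forecaster thought of the step as a swap of two oxygen substituents across one carbon-nitrogen bond. The drawn structures show what changes. In the reactant `C[O:5][C@@:7](C)(O)[NH:9][OH:8]` the methoxy oxygen O5 is bonded to C7 and the hydroxyl oxygen O8 is bonded to N9. In the product `C[O:5][NH:9][C:7](C)(O)[OH:8]` O5 is bonded to N9 and O8 is bonded to C7. Between these pictures C7-O5 breaks and N9-O8 breaks, while N9-O5 forms and C7-O8 forms. C7 and N9 are bonded to each other on both sides, and the four reacting atoms form a ring of four at the transition state.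

The forecaster reasoned that an exchange through four centres would be costly, since all four partial bonds would have to be present at once with poor orbital overlap. It thought that the substituents would help only a little. The forecaster argued that the lone pairs of the hydroxyl oxygen on C7 could steady some positive character at that carbon as the methoxy oxygen departs, and, mistakenly, that the lone pair on nitrogen could likewise ease the loss of the hydroxyl group from N9; such donation helps a group leave a neighbouring atom, not the atom that bears the lone pair. On these reasons the forecaster expected a high barrier.

For the two breaking bonds the forecaster judged the nitrogen-oxygen bond to be the weak one and the carbon-oxygen bond to be the strong one. It expected both to be stretched at the transition state but not gone. The forecaster pictured two bonds partly broken and two partly formed in a roughly even manner, and it concluded that the transition state would be central.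

Now the calculation, geometry before energy. At the saddle point the four-membered ring shows 1.93 Å for N9-O5 and 2.08 Å for C7-O8 and 1.95 Å for N9-O8 and 2.07 Å for C7-O5 at the transition state. To read how much bonding these distances carry a convention is needed: the bond orders are of Wiberg's kind, in the IAO basis and the charges are IAO charges, at B3LYP-D3(BJ)/def2-SVP on the data set's geometries. For the two breaking bonds, the bond order of C7-O5 at the transition state, 0.22, is smaller than that of N9-O8, 0.42. For the two forming bonds, the bond order of N9-O5 at the transition state, 0.41, is larger than that of C7-O8, 0.22. Each bond's share of its change between reactant and product can be set beside these values: C7-O5 has made 78% of its change in bond order at the transition state, and N9-O8 has made 60% of its change in bond order. On the forming side, N9-O5 has made 42% of its change in bond order, and C7-O8 has made 21% of its change in bond order. By these shares, breaking and forming have advanced less evenly than the forecaster pictured. At carbon, C7-O5 is further along than C7-O8 at the transition state. Over the whole ring, on average the four forming and breaking bonds stand at 50% of their change in bond order at the transition state, and the calculation gives a synchronicity of 0.75 at the transition state. The charges at the ring atoms are C7 with a charge of 0.54 e at the transition state, O5 with a charge of -0.50 e and O8 with a charge of -0.66 e.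

The question of height comes next, and it needs a convention too: barriers are counted from the reactant as the data set optimised it on its own; unless something else is named they are given in electronic energy, in the gas phase, at B3LYP-D3/TZVP. The energies are the RGD1 data set's own, at B3LYP-D3/TZVP; the set assigned the saddle point to this reaction with a trained classifier and reports no path followed from it at a DFT level; bond orders and charges are ours, at B3LYP-D3(BJ)/def2-SVP on the data set's geometries. For the forward direction the calculation gives a barrier of 63.4 kcal/mol in electronic energy at B3LYP-D3/TZVP in the gas phase (above the reactant as the data set optimised it on its own). Between the two sides it gives a -2.7 kcal/mol reaction energy in electronic energy at B3LYP-D3/TZVP in the gas phase (between the molecules of the two sides, each as the data set optimised it on its own). For the back reaction it gives a reverse barrier of 66.1 kcal/mol in electronic energy at B3LYP-D3/TZVP in the gas phase (above the product as the data set optimised it on its own).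

The verdicts can now be given item by item. On the height: the blind forecast of 52.0 kcal/mol for the barrier in electronic energy at B3LYP-D3/TZVP in the gas phase (above the reactant as the data set optimised it on its own) lies 11.4 kcal/mol under the calculated value. On the nitrogen-oxygen bond that breaks: the blind forecast of 1.85 Å for N9-O8 at the transition state is 0.10 Å shorter than the calculated value and counts as a hit. On the carbon-oxygen bond that breaks: the forecast of 1.95 Å for C7-O5 is 0.12 Å shorter than the calculated value and counts as a hit. On the position of the saddle point: the blind forecast that the transition state would be central holds: the transition state is central.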